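On the left, the substrate `O=C(Nc1ccccc1Br)Nc1ccc(Cl)c(Cl)[c:9]1[O-:5]` carries its negative charge on O5, and O5 sits on the ring carbon C9. One ring neighbour of C9 bears a chlorine; the other bears the nitrogen that links the ring to the carbonyl group. The chloromethane `[CH3:2][Cl:1]` has three hydrogens and Cl1 on C2. On the right stand `O=C(Nc1ccccc1Br)Nc1ccc(Cl)c(Cl)[c:9]1[O:5][CH3:2]` and `[Cl-:1]`. In the product O5-C2 is a new bond, and C2-Cl1 is lost. The step is a substitution of halide by an aryloxide. How high is the saddle point between these two sides? Which kind of energy is being quoted, and what serves as the zero?

For a first figure, the scale is gas-phase electronic energy, from the separate molecules, unless said otherwise. A neural network potential named OrbMol v2 supplied structures and energies. The calculation gives this step a barrier of 13.1 kcal/mol, in electronic energy, above the separated molecules. The path was followed from one initial conformer.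

What does the step look like in free energy? Treating low modes after Grimme means giving each vibration an entropy between that of a harmonic oscillator and that of a free rotor, closer to the rotor the softer the vibration, while zero-point energy and enthalpy stay harmonic. Free energy (1 atm, 298 K, low modes after Grimme) instead of electronic energy lifts the barrier from the separated molecules by 12.0 kcal/mol. That places the step at a barrier of 25.1 kcal/mol, in free energy, above the separated molecules.

There remains the zero. The two partners can be taken as separate molecules, or as a pair in contact. A second figure for the same saddle point is a barrier of 21.4 kcal/mol, in electronic energy, above the complex of the two partners. Counting from the two partners' complex instead of the isolated molecules puts 8.3 kcal/mol on the electronic barrier. In free energy, this saddle point carries a barrier of 23.3 kcal/mol, in free energy, above the two partners' complex. The potential approximates ωB97M-V with def2-TZVPD.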